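`FC(F)(F)[C:2]#[N+:3][O-:4].O=C1CCC[CH:1]=[C:7]1Cl`

The ring of atoms in which the bonds change at the transition state has five members: C2, N3 and O4 from one molecule, C7 and C1 from the other. The three-atom unit belongs to trifluoroacetonitrile oxide, `FC(F)(F)[C:2]#[N+:3][O-:4]`. Its chain runs from the trifluoromethyl group through C2, triply bonded to N3, and on to O4. N3 carries a formal positive charge and O4 a formal negative one. C2 bears the trifluoromethyl group, and O4 has no substituent.

The partner is a chlorinated cyclohexenone, `O=C1CCC[CH:1]=[C:7]1Cl`. Its carbocycle is six-membered and holds a carbonyl group and three methylene groups. The double bond of that ring joins C7 and C1. C7 bears the chlorine atom and is bonded directly to the carbonyl carbon. C1 bears one hydrogen atom and is bonded to a methylene group.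

In the one step drawn, C2-C7 forms, O4-C1 forms, C2-N3 drops to a double bond and C7-C1 drops to a single bond. The formal charges on N3 and O4 are absent from the product, and every atom of both reactants is present in it.

The product, `O=C1CCC[C@H:1]2[O:4][N:3]=[C:2](C(F)(F)F)[C@@:7]12Cl`, is a fused bicycle of a five-membered ring and a six-membered ring, with one bond shared between them. The five-membered ring is an isoxazoline, and its atoms run in the order O4, N3, C2, C7, C1. The trifluoromethyl group ends up on C2, outside the ring. C7 keeps the chlorine atom and its link to the carbonyl carbon, and it is now a carbon with four single bonds. C1 keeps its hydrogen atom and its methylene neighbour. The carbonyl group and the three methylene groups stand unchanged as drawn in the carbocycle. The product is drawn with a defined configuration at C1 and at C7.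

A card of this reaction's class is counted over 51 reactions that we have computed ourselves, each with a path that joins its two ends; each is, as drawn, a 1,3-dipolar cycloaddition of a nitrile oxide to an alkene; all of them pair a nitrile oxide with a cyclic enone, and vary in the group on the nitrile oxide's carbon and in the group on the double-bond carbon beside the carbonyl carbon of the cyclohexenone. Energies are electronic energies at ωB97M-V/def2-TZVP//B3LYP-D3(BJ)/def2-SVP in the gas phase; a barrier counts from the separated molecules. The card's median barrier is 12.2 kcal/mol, and eight of ten of its barriers lie between 8.6 kcal/mol and 14.5 kcal/mol. How far such an estimate carries, the members show: left out in turn and given the median of the others, they are missed by 2.0 kcal/mol on the mean; for 57% of them the estimate lies within two kcal/mol. Left out in its turn, this reaction is given 12.1 kcal/mol. Its calculated barrier is 12.3 kcal/mol. This barrier lies inside the span in which eight of ten of the card's barriers lie. At 0.2 kcal/mol too low, the estimate's miss is smaller than the card's mean error of 2.0 kcal/mol. At the saddle point, C2-C7: between 2.12 Å and 2.28 Å in eight of ten of the card's reactions, 2.21 Å by the card's estimate, 2.22 Å in the calculation; O4-C1: between 2.20 Å and 2.56 Å in eight of ten of the card's reactions, 2.33 Å by the card's estimate, 2.27 Å in the calculation. The saddle point is early, judged by how far the bond changes have come.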